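`C[CH:3]=[N+:5]=[N-:2].CC/[CH:9]=[CH:7]/C=O`

The ring of atoms in which the bonds change holds five atoms at the saddle point, C3, N5, N2, C9 and C7, in the reaction `C[CH:3]=[N+:5]=[N-:2].CC/[CH:9]=[CH:7]/C=O>>CC[C@H:9]1[N:2]=[N:5][C@@H:3](C)[C@@H:7]1C=O`. As drawn, from left to right, this step is a 1,3-dipolar cycloaddition of a diazo compound to an alkene. The diazo compound is diazoethane, `C[CH:3]=[N+:5]=[N-:2]`. Its reacting chain runs C3, N5, N2: C3 bears a methyl group and one hydrogen, N5 in the middle carries the formal positive charge, and the terminal N2 carries the formal negative charge. As drawn, a double bond joins C3 to N5, and another joins N5 to N2. The alkene is `CC/[CH:9]=[CH:7]/C=O`, an aldehyde with a carbon-carbon double bond between C7 and C9, drawn trans. C7 bears the aldehyde group and one hydrogen; C9 bears an ethyl group and one hydrogen. The two ends of the diazo chain, C3 and N2, are the atoms that meet the two alkene carbons. Two bonds form: C3-C7 joins the carbon end of the diazo compound to the alkene carbon bearing the aldehyde group, and N2-C9 joins the terminal nitrogen to the alkene carbon bearing the ethyl group. C3-N5 drops to a single bond, and C7-C9 drops to a single bond. N5-N2 stands as a double bond in both drawn structures. What is new in `CC[C@H:9]1[N:2]=[N:5][C@@H:3](C)[C@@H:7]1C=O` is a five-membered ring of three carbons and two nitrogens, free of formal charges. C3, C7 and C9 are now stereocentres with the configurations as drawn, and each keeps its substituent: methyl, aldehyde and ethyl. In this class two molecules meet at the saddle point; level, geometries and harmonic frequencies: B3LYP-D3(BJ)/def2-SVP, gas phase; both barriers count from the separated molecules. Zero-point energy is what a molecule's vibrations keep at absolute zero; a barrier takes in its change from starting point to saddle point. In electronic energy 8.1 kcal/mol, with zero-point energy 9.8 kcal/mol: this reaction's correction comes to +1.7 kcal/mol. Four in five of 641 counted reactions of the class show a correction from +1.2 kcal/mol to +2.0 kcal/mol, median +1.6 kcal/mol. Among these reactions a correction of +1.6 kcal/mol brought the electronic barrier to the one with zero-point energy, within a margin of 0.4 kcal/mol, in at least four cases in five. Here: 8.1 kcal/mol plus 1.6 kcal/mol makes 9.7 kcal/mol, against 9.8 kcal/mol computed: 0.1 kcal/mol apart, inside the margin.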